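Two rings sit next to the reacting atoms in `O=[N+]([O-])c1ccc([C:6]#[N+:3][CH2-:4])cc1.c1coc([C:1]#[CH:9])c1>>O=[N+]([O-])c1ccc([C:6]2=[N:3][CH2:4][C:1](c3ccco3)=[CH:9]2)cc1`: a benzene ring on C6, with a nitro group at the position across the ring from C6, and a furan ring on C1, joined through the ring carbon next to the furan oxygen. As drawn, from left to right, this step is a 1,3-dipolar cycloaddition of a nitrile ylide to an alkyne.

The first molecule, `[CH2-:4][N+:3]#[C:6]c1ccc([N+](=O)[O-])cc1`, holds a chain of three atoms: C6, N3 and C4. C6 is triple-bonded to N3, and N3 is singly bonded to C4. As drawn, N3 carries a formal positive charge and C4 a formal negative charge, and the molecule as a whole is neutral. C4 is a methylene end with two hydrogens, and C6 carries the nitro-substituted benzene ring as its one substituent.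

The second molecule, `[CH:9]#[C:1]c1ccco1`, is a terminal alkyne. C1 is triple-bonded to C9; C9 carries one hydrogen, and C1 carries the furan ring.

Each end of the three-atom chain meets one alkyne carbon. The carbon bearing the benzene ring pairs with the carbon bearing hydrogen, and the methylene end pairs with the carbon bearing the furan. Two bonds form in this step: C6-C9 and C4-C1. C6-N3 drops to a double bond, and C9-C1 drops to a double bond. The nitro group and the furan ring stay as drawn.

New in the product, `O=[N+]([O-])c1ccc([C:6]2=[N:3][CH2:4][C:1](c3ccco3)=[CH:9]2)cc1`, is a five-membered ring of one nitrogen and four carbons. The formal charges on N3 and C4 are gone, and C4 is now a ring methylene.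

Counted from the separated molecules: electronic energies, gas phase, geometries from B3LYP-D3(BJ)/def2-SVP throughout. 2.5 kcal/mol at B3LYP-D3(BJ)/def2-SVP, 5.8 kcal/mol at ωB97M-V/def2-TZVP: this step's barrier moves by +3.3 kcal/mol between the two. In its class, 50 steps computed alike, the same change comes to +2.9 kcal/mol in the median and to between +2.4 kcal/mol and +4.6 kcal/mol in eight of ten: this step lies inside that span. Add the class's median to a barrier at B3LYP-D3(BJ)/def2-SVP: in eight of ten or more of these steps the sum lay within 1.7 kcal/mol of the barrier at ωB97M-V/def2-TZVP; on a next step of the class allow for as much. On this step itself 2.5 kcal/mol with the median added gives 5.4 kcal/mol, 0.4 kcal/mol from the 5.8 kcal/mol at ωB97M-V/def2-TZVP: within that allowance; with nothing added the two barriers lie 3.3 kcal/mol apart; this step is itself among the 50 steps counted.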